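`CC(=O)OC[C:10]1=[CH:2][CH2:13][CH2:5][CH:3]=[C:9]1C.Cl[C:1]#[CH:6]`

An acetoxymethyl group on C10 and a methyl group on C9 are the two substituents of the six-membered ring in `CC(=O)OC[C:10]1=[CH:2][CH2:13][CH2:5][CH:3]=[C:9]1C.Cl[C:1]#[CH:6]>>CC(=O)OC[c:10]1[cH:2][cH:13][cH:5][cH:3][c:9]1C.Cl[CH:1]=[CH2:6]`. As drawn, from left to right, this step is a transfer of two hydrogens from a cyclohexadiene to an alkyne, drawn as one step. The ring of `CC(=O)OC[C:10]1=[CH:2][CH2:13][CH2:5][CH:3]=[C:9]1C` holds two carbon-carbon double bonds, C10-C2 and C3-C9, joined on one side by the single bond C9-C10. On the other side lie the methylene carbons C13 and C5, each of which bears two hydrogens: C13 is bonded to C2, C5 to C3, and C13 to C5. Neither methylene carbon carries a substituent. The partner `[CH:6]#[C:1]Cl` has a triple bond C6-C1, with the chlorine on C1 and a hydrogen on C6. H13 leaves C13 and forms a new bond to C6, the carbon without chlorine. H5 leaves C5 and forms a new bond to C1, the carbon that bears chlorine. New in `CC(=O)OC[c:10]1[cH:2][cH:13][cH:5][cH:3][c:9]1C` is the benzene ring, in which C13 and C5 each bear one hydrogen. New in `[CH2:6]=[CH:1]Cl` is the double bond C6-C1, with C1 bearing chlorine and the former H5, and C6 bearing the former H13 and its own hydrogen. Gas phase, electronic energies, barriers from the separated molecules; the geometries come from B3LYP-D3(BJ)/def2-SVP. The barrier of this step: 21.7 kcal/mol at B3LYP-D3(BJ)/def2-SVP; 32.5 kcal/mol at ωB97M-V/def2-TZVP; the move, +10.8 kcal/mol. In its class 46 steps are computed alike, median move +11.0 kcal/mol; eight of ten of those steps lie between +10.8 kcal/mol and +11.4 kcal/mol: this step lies at the lower edge of that span. In eight of ten or more of these steps the class's median, added to the barrier at B3LYP-D3(BJ)/def2-SVP, gave the barrier at ωB97M-V/def2-TZVP to within 0.4 kcal/mol: on a next step of the class computed alike allow for that much. If nothing is added, this step's barrier at B3LYP-D3(BJ)/def2-SVP is 10.8 kcal/mol off the one at ωB97M-V/def2-TZVP; once the median is added the distance is 0.2 kcal/mol (the sum: 32.7 kcal/mol): within the allowance. This step is itself among the 46 steps counted.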